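In `[H]/[N:7]=[CH:5]\C=C.[OH:2][CH2:8][CH3:4]>>[O:2]=[CH2:8].C=C[CH:5]([NH2:7])[CH3:4]`, C4-C5 and H2-N7 have to form, and C8-C4 and O2-H2 have to break. The class of this step gathers steps that start from two molecules, drawn from a public data set and recomputed at one level, in each of which, as here, a carbon-carbon bond forms, a hydrogen-nitrogen bond forms, a carbon-carbon bond breaks, a hydrogen-oxygen bond breaks, a carbon-oxygen single bond becomes a double bond and a carbon-nitrogen double bond becomes a single bond. In the steps of one class the same bonds change and the same ones share an atom; the members have at most 10 non-hydrogen atoms.

The imine `[H]/[N:7]=[CH:5]\C=C` has N7 double-bonded to C5; N7 carries one hydrogen, and C5 carries one hydrogen and a vinyl group. Ethanol, `[CH3:4][CH2:8][OH:2]`, has O2 carrying H2 and bonded to the methylene carbon C8, and C8 carries two hydrogens and the methyl carbon C4. Neither molecule carries a charge. The methyl group passes from C8 to C5, and H2 passes from O2 to N7. C8-O2 rises to a double bond and C5-N7 drops to a single bond. At the saddle point C4, C5, N7, H2, O2 and C8 form a ring of six atoms. Two molecules result. Formaldehyde, `[CH2:8]=[O:2]`, is what remains of the ethanol: O2 is now a carbonyl oxygen, and C8 bears two hydrogens. The other product, `C=C[CH:5]([CH3:4])[NH2:7]`, is an amine: C5 bears the new methyl group along with its hydrogen, its vinyl group and N7, four different groups on that carbon, and N7 bears two hydrogens, one of them the former H2.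

In this class two molecules meet at the saddle point; level, geometries and harmonic frequencies: B3LYP-D3(BJ)/def2-SVP; ideal gases, 298.15 K, 1 atm each; barriers count from the separated molecules. From electronic to Gibbs free energy a barrier adds three changes: zero-point energy, thermal enthalpy, and entropy times minus the temperature. In electronic energy the barrier is 55.2 kcal/mol, in free energy 64.5 kcal/mol: this step's correction comes to +9.3 kcal/mol. The entropy term alone comes to +11.2 kcal/mol: at the saddle point two molecules move as one unit, and free motion has turned into vibration. In the 129 steps counted for this class the median correction is +11.1 kcal/mol, four in five from +9.9 kcal/mol to +12.4 kcal/mol; this step's correction lies under that range. On a further step of the class add 11.1 kcal/mol to the electronic barrier and keep a margin of 1.3 kcal/mol: that held in at least four of five counted steps. The rule's answer for this step is 66.3 kcal/mol, the calculated barrier 64.5 kcal/mol; they part by 1.8 kcal/mol: outside the margin. With the geometries unchanged, a better level, ωB97M-V/def2-TZVP, gives this step an electronic barrier of 66.6 kcal/mol.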